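`C[C:3](C)=[N+:4](C1CC1)[BH3-:9]`

What stays the same in both reactions? The frame: C3 carries two methyl groups and a double bond to N4, and N4 carries a boron atom, B9, with three hydrogens, H9 among them. The cyclopropyl member draws the step like this: `C[C:3](C)=[N+:4](C1CC1)[BH3-:9]>>C[CH:3](C)[N:4](C1CC1)[BH2:9]`. H9 leaves B9 and arrives at C3: H9-C3 forms, B9-H9 breaks, and C3-N4 drops to a single bond. The trifluoromethyl member starts from `[BH3-][N+](=C(C)C)C(F)(F)F`, and the same bonds are drawn as changing.

One thing is changed: the group on N4, cyclopropyl in one member and trifluoromethyl in the other. As drawn, N4 neither gains nor loses a bond. It stands next to both C3 and B9, the two atoms where the hydrogen arrives and leaves, and the group sits on it.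

Two things have to be known before anything is said about that group. How high is the barrier in each member? And does anything at the transition state tell the two apart, or only the energy?

The energies need their convention: energies are given in electronic energy at ωB97M-V/def2-TZVP//B3LYP-D3(BJ)/def2-SVP in the gas phase and a barrier is counted from the reactant at its lowest located minimum, unless something else is named. In the calculation, going from the cyclopropyl member to the trifluoromethyl member lowers the barrier in electronic energy above the reactant at its lowest located minimum at ωB97M-V/def2-TZVP//B3LYP-D3(BJ)/def2-SVP in the gas phase by 7.3 kcal/mol, from 23.8 kcal/mol to 16.5 kcal/mol.

A barrier is one number. What has to be known next is what each transition state looks like, and for that the terms need fixing: charges are IAO charges and bond orders are Wiberg bond orders in the IAO basis, at B3LYP-D3(BJ)/def2-SVP. Where on the path do the two saddle points stand? The transition state is early in both members. How far have B9-H9 and H9-C3 come, and what do B9 and H9 carry? The two members are about the same in the mean share of their change in bond order that the two forming and breaking bonds have made, the charge on B9, the charge on H9 and the synchronicity, all at the transition state.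

Does the charge on C3, the atom that receives the hydrogen, tell the members apart? In the optimised structures, the charge on C3 at the transition state of the trifluoromethyl member, 0.33 e, is more positive than that at the transition state of the cyclopropyl member, 0.30 e.

Where does each step end? The products are `[BH2:9][N:4]([CH:3](C)C)C1CC1` and `[BH2:9][N:4]([CH:3](C)C)C(F)(F)F`, with the former H9 on C3. As computed, the reaction energy in electronic energy between the reactant and the product, each at its lowest located minimum at ωB97M-V/def2-TZVP//B3LYP-D3(BJ)/def2-SVP in the gas phase for the trifluoromethyl member, -34.5 kcal/mol, is lower than that for the cyclopropyl member, -24.0 kcal/mol.

One check remains: how do the two barriers read at the level that produced the geometries? By the calculation, the barrier in electronic energy above the reactant at its lowest located minimum at B3LYP-D3(BJ)/def2-SVP in the gas phase for the trifluoromethyl member, 17.0 kcal/mol, is lower than that for the cyclopropyl member, 25.4 kcal/mol.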